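From `O[CH:2]=[O:1].[H]/[N:9]=[C:7](/C)N>>C[C@@:7]1(N)[O:1][C@@H:2](O)[NH:9]1`, N9-C2 and C7-O1 are the new bonds to make, while C2-O1 and C7-N9 each drop to a single bond. A carbon-nitrogen bond forms, a carbon-oxygen bond forms, a carbon-nitrogen double bond becomes a single bond and a carbon-oxygen double bond becomes a single bond: this pattern the step shares with the other members of its class, steps that start from two molecules, all from a public data set, all recomputed alike. The sorting looks at the changing bonds and at which of them share an atom, at nothing beyond in the molecules; the members hold up to 9 non-hydrogen atoms. One partner is formic acid, `O[CH:2]=[O:1]`, and the other is acetamidine, `[H]/[N:9]=[C:7](/C)N`. In the acid, C2 carries the doubly bonded O1, a hydroxyl group and one hydrogen. In the amidine, C7 carries a methyl group, an amino group and the doubly bonded N9, and N9 has one hydrogen of its own. The two double bonds pair up crosswise, the nitrogen end of one with the carbon end of the other, and the oxygen end with the remaining carbon. At the saddle point the reacting atoms form a ring of four atoms. New in the product, `C[C@@:7]1(N)[O:1][C@@H:2](O)[NH:9]1`, is a four-membered ring of C7, O1, C2 and N9. O1 is now a ring oxygen and N9 a ring nitrogen with its hydrogen, each bonded to both carbons. C2 is a ring carbon bearing the hydroxyl group and a hydrogen, C7 a ring carbon bearing the methyl and amino groups, and both are drawn as stereocentres. Counted from the separated molecules: electronic energies, gas phase, geometries from B3LYP-D3(BJ)/def2-SVP throughout. This step's barrier reads 38.2 kcal/mol at B3LYP/def2-SVP and 33.6 kcal/mol at B3LYP-D3(BJ)/def2-SVP, a move by -4.6 kcal/mol. Of its class 88 steps are computed alike: for them that move has a median of -4.7 kcal/mol, and eight of ten lie between -5.9 kcal/mol and -3.9 kcal/mol: this step lies inside that span. For a next step computed alike expect the barrier at B3LYP-D3(BJ)/def2-SVP within 1.2 kcal/mol of its barrier at B3LYP/def2-SVP plus the class's median: eight of ten or more of the counted steps lay inside. If nothing is added, this step's barrier at B3LYP/def2-SVP is 4.6 kcal/mol off the one at B3LYP-D3(BJ)/def2-SVP; adding the median gives 33.5 kcal/mol and leaves 0.1 kcal/mol: within the allowance. This step is itself among the 88 steps counted.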